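`N[NH:8][CH2:5][C@@H:3](N)[OH:1]`

The bonds to make and break run among C3, C5, N8 and O1 in `N[NH:8][CH2:5][C@@H:3](N)[OH:1]>>N[NH:8][C@@H:3](N)[CH2:5][OH:1]`. This step is classed by the bonds that change in it: a carbon-nitrogen bond forms, a carbon-oxygen bond forms, a carbon-nitrogen bond breaks and a carbon-oxygen bond breaks; the other members are steps that start from one molecule, taken from two public data sets and computed anew, that share this pattern. In the steps of one class the same bonds change and the same ones share an atom; the members have at most 10 non-hydrogen atoms.

C3-N8 forms and C5-O1 forms; C3-O1 breaks and C5-N8 breaks. One molecule goes to one molecule here, an isomerisation with no partner. The reactant is an open chain with no ring in it, and its heavy atoms number six: two carbons, three nitrogens and one oxygen. No atom in it carries a formal charge, and every bond is single. C3 is the stereocentre as drawn: it carries one hydrogen, an amino group, the hydroxyl oxygen O1 and the methylene carbon C5. C5 carries two hydrogens besides C3 and N8. N8 has one hydrogen and is bonded to C5 on one side and to a terminal amino nitrogen on the other, which gives a nitrogen-nitrogen single bond in the chain. O1 bears its hydrogen and has C3 as its one carbon neighbour. At the saddle point the reacting atoms form a ring of four atoms. In the product C3 bears two nitrogens, its amino group and N8, and C5 is a methylene carrying the hydroxyl group.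

Geometries from B3LYP-D3(BJ)/def2-SVP; on them electronic energies in the gas phase, barriers from the minimum at the reactant end of the path. From B3LYP-D3(BJ)/def2-SVP to ωB97M-V/def2-TZVP this step's barrier goes from 89.0 kcal/mol to 91.9 kcal/mol: by +2.9 kcal/mol. Eight of ten of the 107 steps of its class computed alike show a move between -1.9 kcal/mol and +6.9 kcal/mol, with a median of +1.4 kcal/mol: this step lies inside that span. The class's median move, +1.4 kcal/mol, is smaller than the allowance, so it is the allowance that counts; take the barrier at B3LYP-D3(BJ)/def2-SVP of a next step computed alike and add the median of its class; the barrier at ωB97M-V/def2-TZVP should lie within 5.5 kcal/mol of that: eight of ten or more of the counted steps lay inside. Left as it stands, this step's 89.0 kcal/mol at B3LYP-D3(BJ)/def2-SVP lies 2.9 kcal/mol from its barrier at ωB97M-V/def2-TZVP; with the median added the sum reads 90.4 kcal/mol and misses by 1.5 kcal/mol: within the allowance. This step is one of the 107 steps counted.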